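`O=[C:9]=[CH:8]Cl.CC(C)(C)OC[CH:7]=[O:2]`

Reading the groups off the drawing: C8 in `O=[C:9]=[CH:8]Cl` carries a chlorine and one hydrogen, and its remaining partner is C9. C9 has no substituent of its own: it is double-bonded to C8 on one side and to its oxygen on the other. This molecule is chloroketene. In `CC(C)(C)OC[CH:7]=[O:2]` the reacting part is the formyl group, with C7 carrying one hydrogen and double-bonded to O2. Next to C7 stands a methylene carbon, and that methylene carries a tert-butoxy group through its ether oxygen. This second molecule is tert-butoxyacetaldehyde. The ether oxygen is two bonds away from C7, and the three methyl groups of the tert-butyl end lie beyond it.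

The whole change, with its labels, is `O=[C:9]=[CH:8]Cl.CC(C)(C)OC[CH:7]=[O:2]>>CC(C)(C)OC[C@H:7]1[C@H:8](Cl)[C:9](=O)[O:2]1`. Two bonds form: C8-C7 forms between the chlorine-bearing carbon and the formyl carbon, and C9-O2 forms between the ketene's central carbon and the formyl oxygen. C8-C9 drops to a single bond, and C7-O2 drops to a single bond. No atom leaves, and every atom of both reactants ends up in the one product.

That product is `CC(C)(C)OC[C@H:7]1[C@H:8](Cl)[C:9](=O)[O:2]1`. It has a four-membered ring of three carbons and one oxygen, and it is a cyclic ester. Going round, the ring runs O2, C7, C8, C9 and back to O2. C9 keeps its oxygen, now the carbonyl oxygen of the ester. C8 keeps its chlorine and its hydrogen. C7 keeps its hydrogen and the methylene with the tert-butoxy group, which is the one chain on the ring. C7 and C8 are both stereocentres in the product as drawn.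

30 reactions that we have computed ourselves make up a card of this reaction's class: each, as drawn, a [2+2] cycloaddition of a ketene with a carbonyl compound to a beta-lactone, each with a path that joins its two ends; all of them pair a monosubstituted ketene with an aliphatic aldehyde, vary in the group on the ketene's end carbon and in the group on the methylene carbon beside the formyl group, and have a halogen and a group bound through O, N, S or Se as their varied groups. The level is ωB97M-V/def2-TZVP//B3LYP-D3(BJ)/def2-SVP in the gas phase, the energies are electronic, and a barrier counts from the separated molecules. On the card the middle eight tenths of the barriers run from 10.9 kcal/mol to 19.7 kcal/mol, around a median of 16.5 kcal/mol. Tried on its own members, each left out in turn, the median of the others misses the calculated barrier by 3.2 kcal/mol on the mean; 40% of these estimates lie within two kcal/mol. This reaction's own estimate, made without it, is 16.7 kcal/mol. Computed for this reaction itself, the barrier is 16.2 kcal/mol. Among the card's barriers this one lies inside the span that holds eight of ten. At 0.5 kcal/mol too high, the estimate's miss is smaller than the card's mean error of 3.2 kcal/mol. At the saddle point, C8-C7: between 2.22 Å and 2.50 Å in eight of ten of the card's reactions, 2.35 Å by the card's estimate, 2.40 Å in the calculation; C9-O2: between 1.63 Å and 1.90 Å in eight of ten of the card's reactions, 1.79 Å by the card's estimate, 1.73 Å in the calculation. As judged by how far its bonds have changed, the saddle point is early.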